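A student asks: when `[N-]=[N+]=Nc1ccc(F)cc1` meets `C#CCc1ccccn1`, which end of the azide goes to which carbon of the alkyne, and how high is the barrier each way?

Start with the reaction as drawn, with labels on the reacting atoms: `Fc1ccc([N:9]=[N+:1]=[N-:8])cc1.c1ccc(C[C:7]#[CH:6])nc1>>Fc1ccc(-[n:9]2[n:1][n:8][c:7](Cc3ccccn3)[cH:6]2)cc1`. In the azide, N9 carries the fluorophenyl ring, N1 stands in the middle of the chain, and N8 is the bare terminal nitrogen. In the alkyne, C6 carries a hydrogen, and C7 carries the methylene group that links it to the pyridine ring. So each molecule has one reacting end that bears a group and one that does not, and two pairings are open.

Now the fork. On the substituted carbon at terminal nitrogen path, N9-C6 and N8-C7 are the two new bonds, giving `Fc1ccc(-[n:9]2[cH:6][c:7](Cc3ccccn3)[n:8][n:1]2)cc1`. On the substituted carbon at substituted nitrogen path, N9-C7 and N8-C6 are the two new bonds, giving `Fc1ccc(-[n:9]2[n:1][n:8][cH:6][c:7]2Cc2ccccn2)cc1`. Each product has a five-membered ring built from the same five atoms. The product of the substituted carbon at substituted nitrogen path has N9 and C7 bonded, with the fluorophenyl ring and the methylene group on neighbouring ring atoms; in the other product, C6 stands between N9 and C7.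

What would one expect from the structures alone? The forecaster reasoned that C7 would have the bigger share of the alkyne's occupied orbital and that C6 would be the more electrophilic carbon, but it was probably mistaken, since an alkyl-type group usually makes the terminal carbon, C6, the nucleophilic end, with the bigger share. It reasoned that N9 would have the bigger share of the occupied dipole orbital and that N8 would be the more electrophilic end. From these premises, the forecaster judged that the best orbital match would pair N9 with C6 and N8 with C7. It argued that this pairing would also keep the pyridylmethyl group away from the fluorophenyl ring. The forecaster expected that the substituted carbon at terminal nitrogen path would have the lower barrier, and it guessed a definite size for the gap between the two.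

Energies are given in electronic energy at ωB97M-V/def2-TZVP//B3LYP-D3(BJ)/def2-SVP in the gas phase and a barrier is counted from the separated molecules, unless something else is named. The blind forecast that the substituted carbon at terminal nitrogen path would have the lower barrier does not hold: the barrier in electronic energy above the separated molecules at ωB97M-V/def2-TZVP//B3LYP-D3(BJ)/def2-SVP in the gas phase on the substituted carbon at substituted nitrogen path, 16.9 kcal/mol, is lower than that on the substituted carbon at terminal nitrogen path, 20.6 kcal/mol. On the size of the gap, the blind forecast of 1.5 kcal/mol for the gap by which the substituted carbon at terminal nitrogen path would lie below the other, both barriers taken in electronic energy above the separated molecules at ωB97M-V/def2-TZVP//B3LYP-D3(BJ)/def2-SVP in the gas phase, came out 5.2 kcal/mol too large.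

Here the substituted carbon at substituted nitrogen path is favoured over the substituted carbon at terminal nitrogen path, of the paths computed, and the barrier in electronic energy above the separated molecules at ωB97M-V/def2-TZVP//B3LYP-D3(BJ)/def2-SVP in the gas phase of the substituted carbon at substituted nitrogen path lies 3.7 kcal/mol below that of the substituted carbon at terminal nitrogen path.

What do the two transition states look like? Charges are IAO charges and bond orders are Wiberg bond orders in the IAO basis, at B3LYP-D3(BJ)/def2-SVP. N9-C6 has covered 22% of the way to its product bond order at the transition state of the substituted carbon at terminal nitrogen path, and N8-C7 has covered 23% of the way to its product bond order. At the transition state of the substituted carbon at terminal nitrogen path, N8-C7 and N9-C6 are about equally far along. Turning to the other path, N9-C7 has covered 20% of the way to its product bond order at the transition state of the substituted carbon at substituted nitrogen path, and N8-C6 has covered 27% of the way to its product bond order. Across the pair, the transition state is early in both paths.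

And the charges on the reacting atoms? The charge on N9 at the transition state of the substituted carbon at terminal nitrogen path, -0.17 e, is more positive than that at the transition state of the substituted carbon at substituted nitrogen path, -0.20 e. At the terminal nitrogen, the charge on N8 at the transition state of the substituted carbon at terminal nitrogen path, -0.15 e, and that at the transition state of the substituted carbon at substituted nitrogen path, -0.14 e, are about the same. On the substituted carbon at terminal nitrogen path, the alkyne carbons show a charge of -0.20 e on C6 at the transition state of the substituted carbon at terminal nitrogen path and a charge of -0.03 e on C7. The rival path shows a charge of -0.22 e on C6 at the transition state of the substituted carbon at substituted nitrogen path and a charge of 0.00 e on C7.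

What about the two products? The reaction energy in electronic energy between the separate, relaxed molecules of the two sides at ωB97M-V/def2-TZVP//B3LYP-D3(BJ)/def2-SVP in the gas phase on the substituted carbon at terminal nitrogen path, -72.8 kcal/mol, and that on the substituted carbon at substituted nitrogen path, -72.9 kcal/mol, are about the same.

Last, for the same two transition states, the barrier in electronic energy above the separated molecules at B3LYP-D3(BJ)/def2-SVP in the gas phase on the substituted carbon at substituted nitrogen path, 10.3 kcal/mol, is lower than that on the substituted carbon at terminal nitrogen path, 15.0 kcal/mol.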